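In the reaction `[H]/N=[CH:2]\[CH:7](C)[CH:4](C)/[CH:5]=[N:1]/[H]>>C[CH:7]=[C:2]=N.C/[CH:4]=[CH:5]\[NH2:1]`, the two central carbons, C4 and C7, are bonded to each other, and each bears one methyl group and one hydrogen. Next to them stand two imine groups. C5 is double-bonded to N1, C2 is double-bonded to the other nitrogen, and each of these two nitrogens carries one hydrogen. C5 and C2 each bear one hydrogen of their own, and the one on C2 is H2. The reactant is an open-chain diimine: its carbon chain runs C2, C7, C4, C5, with a nitrogen at each end. No atom carries a formal charge as drawn. By its class are meant the steps of two public data sets, computed anew, that share its pattern of bonds formed, broken and changed in order between the same elements.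

One molecule gives two in this step. C4-C7 breaks, and the carbon chain parts between the two carbons that bear the methyl groups. H2 is transferred from C2 to N1: H2-C2 breaks and N1-H2 forms. C7-C2 rises to a double bond, C5-C4 rises to a double bond, and N1-C5 drops to a single bond. The nitrogen on C2 stays double-bonded to it on both sides of the arrow. At the saddle point the reacting atoms N1, C5, C4, C7, C2 and H2 form a ring of six atoms. One product is a ketenimine, in which C2 bears no hydrogen and carries double bonds to C7 and to its nitrogen. The other is an enamine, in which C4 and C5 share the new double bond and N1 bears two hydrogens, one of them the former H2.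

Both barriers are electronic energies in the gas phase, counted from the minimum at the reactant end of the path, on geometries from B3LYP-D3(BJ)/def2-SVP. Between B3LYP/def2-SVP and B3LYP-D3(BJ)/def2-SVP this step's barrier moves by -1.0 kcal/mol: from 65.8 kcal/mol to 64.8 kcal/mol. Eight of ten of the 41 steps of its class computed alike show a move between -1.3 kcal/mol and -0.3 kcal/mol, with a median of -0.8 kcal/mol: this step lies inside that span. The barrier at B3LYP/def2-SVP with the class's median added came within 0.5 kcal/mol of the barrier at B3LYP-D3(BJ)/def2-SVP in eight of ten or more of these steps: allow for as much on a next step of the class. For this step too the sum came within the allowance: 65.0 kcal/mol, 0.2 kcal/mol from its barrier at B3LYP-D3(BJ)/def2-SVP; taken as it is, the barrier at B3LYP/def2-SVP misses that at B3LYP-D3(BJ)/def2-SVP by 1.0 kcal/mol; this step is itself among the 41 steps counted. B3LYP-D3(BJ)/def2-SVP puts this step's barrier too low: on the same geometries ωB97M-V/def2-TZVP gives 74.2 kcal/mol.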